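Which bonds have to be made and broken when you read `COC(=O)[N-:4]/[N+:6](C)=[N:3]/C.C[CH:2]=[CH2:7]>>COC(=O)[N:4]1[N:6](C)[N:3](C)[C@@H:2](C)[CH2:7]1` from left to right? You have to make two, N3-C2 and N4-C7. Each joins an end of a chain of nitrogen atoms to an end of a carbon-carbon double bond. The step drawn here, read from left to right, is a 1,3-dipolar cycloaddition of an azimine to an alkene.

What goes in? On the left stands `COC(=O)[N-:4]/[N+:6](C)=[N:3]/C`, and you can walk along its chain of three nitrogens atom by atom. N4 carries the formal negative charge and the methoxycarbonyl group, a carbonyl carbon with a methoxy group on it. N6, the middle atom, carries the formal positive charge and a methyl group. N3 carries a methyl group of its own and is drawn with a double bond to N6. The partner is propene, `C[CH:2]=[CH2:7]`. C2 is the alkene carbon with the methyl group and one hydrogen on it, and C7 is the methylene end.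

Which atom meets which? N3, with its methyl group, goes to C2, which bears the methyl group of the alkene. N4, with its methoxycarbonyl group, goes to the methylene end C7. Both new bonds belong to this one step.

And what happens to the bonds already there? N3-N6 drops to a single bond, and C2-C7 drops to a single bond. N6-N4 is drawn single on both sides. No atom leaves: the two molecules become one.

What do you have at the end? Look at `COC(=O)[N:4]1[CH2:7][C@H:2](C)[N:3](C)[N:6]1C`. Walk round its ring and you pass N4, N6, N3, C2 and C7, then arrive at N4 again, a ring of five atoms with no double bond in it. The formal charges of the left side are gone. N4 still bears the methoxycarbonyl group, N6 and N3 still bear their methyl groups, and C2 still bears its methyl group. C2 is now a stereocentre, drawn with one defined configuration.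

The transition state of this step is exo, and there the reacting atoms N3, N6, N4, C7 and C2 form a ring of five atoms.

How far a bond has come means the share that it has made of its change in Wiberg bond order between the path's two ends; energies are electronic, at B3LYP-D3(BJ)/def2-SVP, in the gas phase, counted from the complex of the two partners. This step's barrier is 12.8 kcal/mol and its reaction energy -33.5 kcal/mol. The saddle point has N3-C2 at 2.16 Å (bond order 0.36) and N4-C7 at 2.12 Å (bond order 0.35). At the saddle point the two forming bonds have come 37% of their way on the mean; its class, 227 steps computed alike, has a median of 38%, with eight of ten from 33% to 41%: this step lies inside that span. Cut in two at their median reaction energy, -29.2 kcal/mol, these steps part so: the more downhill half has its saddle points at a median of 37%, the other half at 39%: in this class the bonds have come less far at the saddle points of the more downhill steps; this step is of the more downhill half. Beside two other classes computed alike, from the most downhill on, each with its median reaction energy and the median of how far the bonds have come at its saddle points: 258 steps of the kind a 1,3-dipolar cycloaddition of a nitrone to an alkyne: -43.2 kcal/mol, 31%; this step's own class, 227 steps: -29.2 kcal/mol, 38%; 117 steps of the kind a four-centre beta-elimination of a 2-substituted ethylsilane: -7.2 kcal/mol, 54%. Within 5 points of the median of this step's class: there lie eight of ten or more of its steps, and so much a next step of the class has to allow for; less far the more downhill that next step is.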